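At the reactant end of the path, before any bond has started to change, two separate molecules face each other, and the whole step, with its reacting atoms labelled, is written `C[c:7]1[n:4][cH:1][cH:2][n:5][n:8]1.O=C/[CH:10]=[CH:9]/C(F)(F)F>>C[C@@:7]12[N:4]=[CH:1][C@@H:2]([N:5]=[N:8]1)[C@H:10](C=O)[C@H:9]2C(F)(F)F`. The step drawn here, read from left to right, is a Diels-Alder reaction of an azine with an alkene. The azine `C[c:7]1[n:4][cH:1][cH:2][n:5][n:8]1` is a six-membered ring of three nitrogen and three carbon atoms, and going round it one meets C7, N4, C1, C2, N5, N8 and then C7 again. C7 carries the methyl group and stands between two nitrogen atoms, N4 and N8. C2 carries one hydrogen and has N5 and C1 as its ring neighbours, and C1 carries one hydrogen as well. N5 and N8 are bonded directly to each other. Two atoms lie between C7 and C2 on either way round the ring: N4 and C1 on one, N8 and N5 on the other. The alkene `O=C/[CH:10]=[CH:9]/C(F)(F)F` has its double bond between C9 and C10, and each of these two carbon atoms carries one hydrogen. C9 also carries the trifluoromethyl group, and C10 carries the formyl group. Neither group has a bond among those that change.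

Two bonds form in this step. C7-C9 forms between the ring carbon with the methyl group and the alkene carbon with the trifluoromethyl group. C2-C10 forms between the ring carbon with the hydrogen and the alkene carbon with the formyl group. No bond breaks outright; the other changes are changes of bond order. C7-N4, C7-N8, C1-C2 and N5-C2 each drop to a single bond, and C9-C10 drops to a single bond as well. N4-C1 rises to a double bond, and N8-N5 rises to a double bond. The product `C[C@@:7]12[N:4]=[CH:1][C@@H:2]([N:5]=[N:8]1)[C@H:10](C=O)[C@H:9]2C(F)(F)F` is bicyclic. C7 and C2 are its bridgeheads, joined by three bridges of two atoms each: N4 and C1, N8 and N5, C10 and C9. Each ring of the drawn product has six atoms. C7 now holds the methyl group, N4, N8 and C9, and it has no hydrogen. C2 holds C1, N5, C10 and its hydrogen. The formyl group stays on C10 and the trifluoromethyl group on C9, on neighbouring carbon atoms of one bridge.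

At B3LYP-D3(BJ)/def2-SVP in the gas phase: electronic energies, counted from the complex of the two partners; a bond's progress is the share made of its change in Wiberg bond order between the path's two ends. The barrier comes to 26.0 kcal/mol, the reaction energy to -5.5 kcal/mol. At the saddle point C7-C9 measures 2.15 Å (bond order 0.41) and C2-C10 measures 2.08 Å (bond order 0.41). On the mean the two forming bonds have come 44% of their way at the saddle point; the 210 steps of its class computed alike show a median of 42%, eight of ten between 39% and 44%: this step lies at the upper edge of that span, within a point of its end. Of these steps the half with a reaction energy of -7.0 kcal/mol or under has its saddle points at a median of 41%, the other half at 43%: in this class the bonds have come less far at the saddle points of the more downhill steps; this step is of the less downhill half. Three classes, computed alike and ordered by their median reaction energies, each with that median and, behind it, the median of how far the bonds have come at its saddle points: a 1,3-dipolar cycloaddition of an azimine to an alkyne, 158 steps: -51.5 kcal/mol, 30%; a 6 pi electrocyclic ring closure, 174 steps: -22.7 kcal/mol, 40%; this step's class, 210 steps: -7.0 kcal/mol, 42%. Eight of ten or more of the steps of this step's class keep within 3 points of its median; allow for as much on a next step of the class; less far the more downhill that next step is. For steps of this kind the more reliable ωB97M-V/def2-TZVP puts the reaction energy about 6 kcal/mol lower than B3LYP-D3(BJ)/def2-SVP does, which would make it about -12 kcal/mol for this step. At ωB97M-V/def2-TZVP the median reaction energy for this step's class would be about -13 kcal/mol in place of -7.0 kcal/mol.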